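Notes on a pair of ring closures, starting with the drawings. The partner `O=C/[CH:8]=[CH:2]/Cl` is the same in both reactions: an aldehyde group sits on C8, a chlorine sits on C2, and those two carbons share the double bond. The diene is `[CH2:7]=[CH:9]/[CH:6]=[CH:5]/OC` in the methoxy member and `[CH2:7]=[CH:9]/[CH:6]=[CH:5]/C` in the methyl member, and its chain runs C7, C9, C6, C5. C7 is a plain methylene end. C5 is the other end, and it carries the group that varies. Labelled in full, the methoxy reaction is `CO/[CH:5]=[CH:6]/[CH:9]=[CH2:7].O=C/[CH:8]=[CH:2]/Cl>>CO[C@@H:5]1[CH:6]=[CH:9][CH2:7][C@H:2](Cl)[C@H:8]1C=O`.

Two bonds form. C5-C8 joins the end with the varied group to the aldehyde-bearing carbon. C7-C2 joins the methylene end to the chlorine-bearing carbon. A ring of six carbons closes. As drawn, C7-C9 drops to a single bond, C6-C5 drops to a single bond, C2-C8 drops to a single bond, and C9-C6 rises to a double bond.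

The one change, then: oxygen of the methoxy group or carbon of the methyl group attached directly to C5, an atom that gains a bond. The change sits on a reacting atom itself, with nothing in between.

Open questions. What does the swap do to the barrier? Does anything move at the new bond on C5, at the new bond at the far end, or at both? Where does each reaction finish?

What follows is electronic energy at ωB97M-V/def2-TZVP on geometries from B3LYP-D3(BJ)/def2-SVP in the gas phase wherever nothing else is named, with each barrier counted from the separated molecules. Each member's transition state is the exo one; the endo paths are not compared here. In the calculation, going from the methyl member to the methoxy member lowers the barrier in electronic energy above the separated molecules at ωB97M-V/def2-TZVP//B3LYP-D3(BJ)/def2-SVP in the gas phase by 1.4 kcal/mol, from 18.0 kcal/mol to 16.6 kcal/mol.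

Now the two saddle points. By bond order is meant the Wiberg bond order in the IAO basis, at B3LYP-D3(BJ)/def2-SVP. Where on the path do they sit? The transition state is early in both members.

The varied group stands on C5. The next bond to ask about is C5-C8. How long is it in each structure? Between the two optimised geometries, C5-C8 at the transition state of the methoxy member, 2.69 Å, is longer than that bond at the transition state of the methyl member, 2.57 Å. And how far has it come? Here the share of its change in bond order that C5-C8 has made at the transition state of the methyl member, 23%, is larger than that at the transition state of the methoxy member, 17%.

Then C7-C2, at the far end of the diene. For this bond, the two members are about the same in the C7-C2 distance and the share of its change in bond order that C7-C2 has made, all at the transition state.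

Which of the two new bonds has come further within each member? At the transition state of the methyl member, C5-C8 is less advanced than C7-C2, and the computed structure has C7-C2 at 2.04 Å and C5-C8 at 2.57 Å at the transition state of the methyl member. C7-C2 is further along than C5-C8 at the transition state of the methoxy member, and the computed structure has C7-C2 at 2.01 Å and C5-C8 at 2.69 Å at the transition state of the methoxy member.

Now the finish. Each product keeps the aldehyde group, the chlorine and the varied group on the new ring: `CO[C@@H]1C=CC[C@H](Cl)[C@H]1C=O` and `C[C@@H]1C=CC[C@H](Cl)[C@H]1C=O`. Across the whole step, the reaction energy in electronic energy between the separate, relaxed molecules of the two sides at ωB97M-V/def2-TZVP//B3LYP-D3(BJ)/def2-SVP in the gas phase for the methoxy member, -41.3 kcal/mol, is higher than that for the methyl member, -44.9 kcal/mol.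

The pair also has a second comparison of barriers to note down: the barrier in electronic energy above the separated molecules at B3LYP-D3(BJ)/def2-SVP in the gas phase for the methoxy member, 9.2 kcal/mol, is lower than that for the methyl member, 10.9 kcal/mol.

And the C5-C8 distance at the transition state: does it go along with the barrier in this pair?

In this pair the lower barrier in electronic energy above the separated molecules at ωB97M-V/def2-TZVP//B3LYP-D3(BJ)/def2-SVP in the gas phase goes with the longer C5-C8 distance at the transition state.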